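What did the forecaster have to go on? Only the drawn structures, the list of changing bonds, the level and the medium. No energy, no length and no bond order lay before it.

What do the structures say? The reactant is `N#[C:3][C:7](N)(O)[CH:8]1C[NH:2]1`. C7 carries a cyano group through C3, an amino group and a hydroxyl group, and it is bonded to C8, a carbon of a three-membered ring that also holds N2. The product is `N#[C:3][NH:2]C/[CH:8]=[C:7](\N)O`, an open chain. Between the two pictures C7-C3 breaks, N2-C8 breaks and N2-C3 forms. In the drawn product C7-C8 rises to a double bond. The reacting atoms N2, C3, C7 and C8 make a ring of four atoms at the saddle point.

How did the forecaster reason toward a barrier? The forecaster thought that a four-membered arrangement would normally be costly. It reasoned that the amino and hydroxyl groups on the quaternary carbon would feed lone-pair density toward that carbon once the cyano group begins to leave, and that the leaving cyano fragment could carry negative charge. The forecaster pictured a saddle point with separated charges, and it expected these effects to bring the cost down considerably.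

How did it reason toward the geometry? The forecaster expected the opening of the small ring and the conjugated product to make the product side the more stable one, and it thought that this would pull the saddle point toward the reactant. It reasoned that the carbon-carbon bond would have to stretch before the nitrogen could engage, so that the saddle point would not be very early. The forecaster concluded that the transition state would be central. It expected the new nitrogen-carbon bond to be only partly made there, and it expected the ring bond from nitrogen to be stretched but not severed.

What does the saddle point look like in the calculation? The geometry shows 1.63 Å for C7-C3 and 1.83 Å for N2-C8 and 1.52 Å for N2-C3 at the transition state. Of the two bonds to nitrogen, N2-C3 at the transition state, 1.52 Å, is shorter than N2-C8, 1.83 Å.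

How far has each bond changed there? A word on terms: by bond order is meant the Wiberg bond order in the IAO basis, by charge the IAO charge, at B3LYP-D3(BJ)/def2-SVP on the data set's geometries. For the bond that forms, N2-C3 stands at 66% of its change in bond order at the transition state. For the two that break, N2-C8 stands at 45% of its change in bond order, and C7-C3 stands at 23% of its change in bond order. The guess that the carbon-carbon bond would have to stretch before the nitrogen could engage does not hold: N2-C3 is further along than C7-C3. Over the set, on average the three forming and breaking bonds stand at 45% of their change in bond order. The calculation also gives C7-C8 with a bond order of 1.03.

Where does the charge sit? The calculation gives 0.25 e on C7 and 0.13 e on C3, with -0.27 e on N2.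

How high is the barrier? On the convention: barriers are counted from the reactant as the data set optimised it on its own; unless something else is named they are given in electronic energy, in the gas phase, at B3LYP-D3/TZVP. The RGD1 data set gives the energies, at B3LYP-D3/TZVP; ours, on the set's geometries, are the bond orders and charges, at B3LYP-D3(BJ)/def2-SVP; the set assigned the saddle point to this reaction with a trained classifier, and it reports no path followed from it at a DFT level. The data set lists this step in the opposite direction: the side told here as the reactant is the one that it lists as the product, and the barrier told here is counted from the data set's own energies of the saddle point and of that side. The calculation gives a barrier of 62.9 kcal/mol in electronic energy at B3LYP-D3/TZVP in the gas phase (above the reactant as the data set optimised it on its own). Between the two sides it gives a -20.7 kcal/mol reaction energy in electronic energy at B3LYP-D3/TZVP in the gas phase (between the molecules of the two sides, each as the data set optimised it on its own). For the way back it gives an 83.6 kcal/mol reverse barrier in electronic energy at B3LYP-D3/TZVP in the gas phase (above the product as the data set optimised it on its own).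

What became of each item? On the barrier: the blind forecast of 34.0 kcal/mol for the barrier in electronic energy at B3LYP-D3/TZVP in the gas phase (above the reactant as the data set optimised it on its own) came out 28.9 kcal/mol too low. On the ring bond from nitrogen: the blind forecast of 1.95 Å for N2-C8 at the transition state came out 0.12 Å too long, which counts as a hit. On the new bond to the cyano carbon: the forecast of 2.05 Å for N2-C3 came out 0.53 Å too long. On the position of the saddle point: the blind forecast that the transition state would be central holds: the transition state is central.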